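Question: which bonds have to break in `COC[C:2]1=[CH:5][CH2:7][N:6]=[N:4][C@H:1]1C>>COC/[C:2]([CH:5]=[CH2:7])=[CH:1]/C.[N:6]#[N:4]`, and what stands on each side of the step?

C7-N6 and C1-N4 have to break. The step drawn here, read from left to right, is a retro-Diels-Alder loss of dinitrogen from a 3,6-dihydropyridazine to a diene.

The left side is one molecule, `COC[C:2]1=[CH:5][CH2:7][N:6]=[N:4][C@H:1]1C`, a six-membered ring of four carbons and two nitrogens. The two nitrogens are neighbours: N4 and N6 share a double bond, N4 is bonded to C1 and N6 is bonded to C7. C1 is bonded to C2, C5 to C7, and C5-C2 is the ring's carbon-carbon double bond. C1 carries a methyl group and one hydrogen, and it is a stereocentre as drawn. C2 carries the methoxymethyl group, C5 has one hydrogen and C7 has two.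

The right side holds two molecules, the open-chain diene `[CH2:7]=[CH:5]/[C:2](=[CH:1]\C)COC` and dinitrogen `[N:6]#[N:4]`. In dinitrogen, N6 and N4 are joined by a triple bond. In the diene, C7-C5 rises to a double bond with C7 as its methylene end, C2-C1 rises to a double bond, and C5-C2 drops to a single bond. As drawn, the methyl group on C1 and the methoxymethyl group on C2 stand on opposite sides of C2-C1.

A reaction energy is the difference between the separate, relaxed molecules of the two sides; both levels are run on one set of geometries, from B3LYP-D3(BJ)/def2-SVP; all energies are electronic energies in the gas phase. For this step the calculation gives a reaction energy of -36.0 kcal/mol at M06-2X/def2-TZVP and of -34.9 kcal/mol at ωB97M-V/def2-TZVP, a shift of +1.1 kcal/mol. Within the class, over 345 counted steps, the shift has a median of +1.1 kcal/mol, eight of ten from +0.6 kcal/mol to +1.8 kcal/mol; this step, one of those counted, lies inside that span. Given a further step of the class, add 1.1 kcal/mol to the value at M06-2X/def2-TZVP, and the result estimates that step's reaction energy at ωB97M-V/def2-TZVP, with a margin of 0.7 kcal/mol, as far as that span reaches from the median; it is the shift's spread that the margin measures: how near either level comes to the true value is another matter. On this step -36.0 kcal/mol plus 1.1 kcal/mol gives -34.9 kcal/mol, which is the value computed at ωB97M-V/def2-TZVP to the tenth.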